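`[CH3:11][C:8]#[N:3].C[CH2:4][CH2:6][OH:1]`

Notes to self on the ring in which everything happens. Going round: O1, H1, N3, C8, C11, H11, C4, C6, and back to O1. That makes eight reacting atoms in the ring at the transition state. The nitrile partner `[CH3:11][C:8]#[N:3]` supplies N3, C8, C11 and H11. The alcohol partner `C[CH2:4][CH2:6][OH:1]` supplies C4, C6, O1 and H1.

Whole reaction, for reference: `[CH3:11][C:8]#[N:3].C[CH2:4][CH2:6][OH:1]>>[O:1]=[CH2:6].C[CH3:4].[NH:3]=[C:8]=[CH2:11]`. Products are `C=O`, `CC` and `C=C=N`.

Bookkeeping from the drawn structures. Two bonds form: C4-H11 is a new bond, and so is H1-N3. Three bonds break, namely C11-H11, O1-H1 and C6-C4. Around them the skeleton adjusts. C11-C8 rises to a double bond. C6-O1 rises to a double bond as well, which gives the carbonyl fragment. The third of these, C8-N3, goes from triple to double as drawn. H11 travels from the methyl carbon of the nitrile to the carbon that is cut loose from C6. H1 travels from oxygen to nitrogen.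

Questions to carry along the path. Where does the transition state lie? Does each hydrogen leave its old atom and reach its new atom in one motion? How does the carbon-carbon cleavage relate to the transfer of H1? How high is the barrier?

Conventions, so I don't mix them up when I come back to this: by bond order is meant the Wiberg bond order in the IAO basis, by charge the IAO charge. Also, barriers are counted from the complex of the two partners; unless something else is named they are given in electronic energy, in the gas phase, at B3LYP-D3(BJ)/def2-SVP.

At the top of the path the things to look at are both hydrogens between their two atoms, and the C6-C4 distance. There, 57% into the stretch of the path in which the bonds change, the electronic energy at B3LYP-D3(BJ)/def2-SVP in the gas phase stands at 87.3 kcal/mol above the complex of the two partners; C4-H11 is 1.28 Å long (bond order 0.57), H1-N3 is 1.51 Å long (0.25), C11-H11 is 1.66 Å long (0.29), O1-H1 is 1.07 Å long (0.59), C6-C4 is 2.22 Å long (0.32). On location, the transition state comes at 57% of the stretch of the path in which the bonds change, and judged by how far the bond changes have come, the transition state is central.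

Now the hydrogens, one at a time. For H11, along the path C11-H11 and C4-H11 change together. For H1, along the path O1-H1 and H1-N3 change together.

Next, the carbon-carbon cleavage against the transfer of H1: along the path C6-C4 changes before H1-N3, and along the path O1-H1 lags behind C6-C4. At the saddle point itself, C11-H11 is further along than O1-H1 at the transition state. Overall, the path has a single stage.

Then the product end. What to check there is whether the three fragments stand apart, and where the two hydrogens have ended up. In the calculation, 99% into the stretch of the path in which the bonds change, the electronic energy at B3LYP-D3(BJ)/def2-SVP in the gas phase stands at 56.0 kcal/mol above the complex of the two partners; C4-H11 is 1.10 Å long (bond order 0.89), H1-N3 is 1.04 Å long (0.78), C11-H11 is 2.10 Å long (0.03), O1-H1 is 1.70 Å long (0.10), C6-C4 is 2.48 Å long (0.04).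

Last, the height. The top of this path corresponds to an 87.3 kcal/mol barrier in electronic energy above the complex of the two partners at B3LYP-D3(BJ)/def2-SVP in the gas phase. Single points on the same geometries give a 96.0 kcal/mol barrier in electronic energy above the complex of the two partners at ωB97M-V/def2-TZVP//B3LYP-D3(BJ)/def2-SVP in the gas phase.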